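Before any number, what do the structures themselves show? The reaction as drawn is `C[C:1](C)(c1ccc(C#N)cc1)[C:2](=[O:7])[N-:6][Cl:3]>>C[C:1](C)(c1ccc(C#N)cc1)[N:6]=[C:2]=[O:7].[Cl-:3]`. N6 bears Cl3 and the formal negative charge. Its neighbour C2 is the carbonyl carbon, double-bonded to O7. On the other side of C2 stands C1, which carries two methyl groups and a phenyl ring with a cyano group in the para position. The step drawn here, read from left to right, is a Hofmann rearrangement of an N-haloamide anion to an isocyanate and a halide ion. Reading the two sides against each other, C1-N6 forms, while C1-C2 and N6-Cl3 break. C2-N6 rises to a double bond.

How high is the saddle point between these two ends? And what exactly does "high" refer to? A convention has to come first: the level is ωB97M-V/def2-TZVP//B3LYP-D3(BJ)/ma-def2-SVP (with p functions on hydrogen) in a conductor-like polarizable continuum model of water, the energies are given in electronic energy and a barrier is counted from the reactant at its lowest located minimum, unless something else is named; the geometries were optimised in that medium too. On that footing, the calculation gives the step a 22.3 kcal/mol barrier at ωB97M-V/def2-TZVP//B3LYP-D3(BJ)/ma-def2-SVP (with p functions on hydrogen) in a conductor-like polarizable continuum model of water, in electronic energy, above the reactant at its lowest located minimum.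

Is the bare electronic figure enough? With zero-point energy included, the step has a 20.7 kcal/mol barrier at ωB97M-V/def2-TZVP//B3LYP-D3(BJ)/ma-def2-SVP (with p functions on hydrogen) in a conductor-like polarizable continuum model of water, in electronic energy with zero-point energy, above the reactant at its lowest located minimum. Enthalpy brings a 21.0 kcal/mol barrier at ωB97M-V/def2-TZVP//B3LYP-D3(BJ)/ma-def2-SVP (with p functions on hydrogen) in a conductor-like polarizable continuum model of water, in enthalpy, above the reactant at its lowest located minimum.

The free energy of activation is the free-energy difference between the saddle point and the reactant minimum, the quantity that enters the rate expression of transition state theory.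

The harmonic treatment yields a 20.3 kcal/mol barrier at ωB97M-V/def2-TZVP//B3LYP-D3(BJ)/ma-def2-SVP (with p functions on hydrogen) in a conductor-like polarizable continuum model of water, in free energy (harmonic, 1 atm), above the reactant at its lowest located minimum. What happens to the low modes? Treated after Grimme, they give a 20.3 kcal/mol barrier at ωB97M-V/def2-TZVP//B3LYP-D3(BJ)/ma-def2-SVP (with p functions on hydrogen) in a conductor-like polarizable continuum model of water, in free energy (low modes after Grimme, 1 atm), above the reactant at its lowest located minimum. And the standard state? The harmonic treatment at the molar state yields a 20.3 kcal/mol barrier at ωB97M-V/def2-TZVP//B3LYP-D3(BJ)/ma-def2-SVP (with p functions on hydrogen) in a conductor-like polarizable continuum model of water, in free energy (harmonic, 1 M), above the reactant at its lowest located minimum. With low modes after Grimme, that state gives a 20.3 kcal/mol barrier at ωB97M-V/def2-TZVP//B3LYP-D3(BJ)/ma-def2-SVP (with p functions on hydrogen) in a conductor-like polarizable continuum model of water, in free energy (low modes after Grimme, 1 M), above the reactant at its lowest located minimum.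

The method that optimised the geometries has its own figures to check. For zero-point energy, the barrier, counted from the reactant at its lowest located minimum, falls by 1.6 kcal/mol when electronic energy with zero-point energy takes the place of electronic energy at B3LYP-D3(BJ)/ma-def2-SVP (with p functions on hydrogen) in a conductor-like polarizable continuum model of water. For enthalpy, the barrier, counted from the reactant at its lowest located minimum, falls by 1.3 kcal/mol when enthalpy takes the place of electronic energy at B3LYP-D3(BJ)/ma-def2-SVP (with p functions on hydrogen) in a conductor-like polarizable continuum model of water. For free energy, the barrier, counted from the reactant at its lowest located minimum, falls by 2.0 kcal/mol when free energy (harmonic, 1 atm) takes the place of electronic energy at B3LYP-D3(BJ)/ma-def2-SVP (with p functions on hydrogen) in a conductor-like polarizable continuum model of water.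

What remains open once the structures stay fixed and only the electronic method is exchanged? Keeping the structures of the saddle point and of the minima on both sides as B3LYP-D3(BJ)/ma-def2-SVP (with p functions on hydrogen) gave them, the barrier in electronic energy above the reactant at its lowest located minimum in a conductor-like polarizable continuum model of water is 13.4 kcal/mol at B3LYP-D3(BJ)/ma-def2-SVP (with p functions on hydrogen), 14.6 kcal/mol at B3LYP-D3(BJ)/def2-TZVP, 19.3 kcal/mol at PBE0-D3(BJ)/def2-TZVP and 22.3 kcal/mol at ωB97M-V/def2-TZVP.

Where does the step lead? The step shows a -48.1 kcal/mol reaction energy at B3LYP-D3(BJ)/ma-def2-SVP (with p functions on hydrogen) in a conductor-like polarizable continuum model of water, in electronic energy, between the minima at the two ends of the path. It also has a -40.3 kcal/mol reaction energy at ωB97M-V/def2-TZVP//B3LYP-D3(BJ)/ma-def2-SVP (with p functions on hydrogen) in a conductor-like polarizable continuum model of water, in electronic energy, between the minima at the two ends of the path.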